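The reactant `C[C:3](C(N)C[CH:8](O)O)=[O:5]` is an open chain with a ketone carbonyl at C3, where O5 is doubly bonded to C3. A methyl group sits on C3, and next to C3 stands a carbon bearing an amino group. At the far end of the chain, C8 carries two hydroxyl groups and the hydrogen H8, and a methylene group links C8 to the amino-bearing carbon. The product is `C[C:3]1([OH:5])C(N)C[C:8]1(O)O`. The steps classed with this one are steps that start from one molecule, taken from two public data sets and computed anew; they share one pattern of bonds with it: a carbon-carbon bond forms, a hydrogen-oxygen bond forms, a carbon-hydrogen bond breaks and a carbon-oxygen double bond becomes a single bond. For the class it counts which bonds change and which of them share an atom, nothing else in the molecule; no member has more than 10 non-hydrogen atoms. Two carbons, the amino-bearing one and the methylene, separate C3 from C8 in the chain. In this step the C8-C3 bond forms between the carbonyl carbon and the carbon with the two hydroxyl groups, and C3-O5 drops to a single bond. The C8-H8 bond breaks and the O5-H8 bond forms, which places H8 on the carbonyl oxygen. At the saddle point C3, O5, H8 and C8 make up a ring of four atoms. New in the product is a ring of four carbons: C3, the amino-bearing carbon, the methylene carbon and C8. Its C3 bears the methyl group and a new hydroxyl group, and its C8 bears two hydroxyl groups and no hydrogen. In this class one molecule passes through the saddle point; level, geometries and harmonic frequencies: B3LYP-D3(BJ)/def2-SVP, gas phase; both barriers count from the minimum at the reactant end of the path. Zero-point energy is what a molecule's vibrations keep at absolute zero; a barrier takes in its change from starting point to saddle point. A correction of -4.1 kcal/mol leads from this step's barrier of 88.4 kcal/mol in electronic energy to 84.3 kcal/mol with zero-point energy. Over 96 counted steps of the class: a median correction of -3.5 kcal/mol, -4.5 kcal/mol to -2.6 kcal/mol for four in five; this step's correction lies inside that range. On a further step of the class take 3.5 kcal/mol off the electronic barrier and keep a margin of 1.0 kcal/mol: that held in at least four of five counted steps. For this step the median correction gives 84.9 kcal/mol, the computed barrier 84.3 kcal/mol: a gap of 0.6 kcal/mol, inside the margin.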